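`Clc1ccc([C:9]([C:7]2=[C:1]([CH3:6])CCC2)=[O:4])cc1>>Clc1ccc(/[C:9](=[C:7]2\CCC[C:1]2=[CH2:6])[OH:4])cc1`

`CC(C)[C:9]([C:7]1=[C:1]([CH3:6])CCC1)=[O:4]>>CC(C)/[C:9](=[C:7]1\CCC[C:1]1=[CH2:6])[OH:4]`

The pair shown is made of two reactions of a single class: each time, from left to right as drawn, a [1,5] sigmatropic shift of hydrogen from a methyl group, cis to the carbonyl group, to the oxygen of an enone or enal, giving a dienol.

The single change between the two reactions lies in the group on C9: a 4-chlorophenyl group in the 4-chlorophenyl member and an isopropyl group in the isopropyl member. The left-hand side of each reaction is an enone whose skeleton contains a five-membered carbon ring. Within that ring, C1 and C7 are joined by a double bond. C1 bears the methyl carbon C6, and H6 is one of the hydrogens of that methyl group. C7 bears the carbonyl carbon C9, which is double-bonded to O4. The right-hand side of each reaction is a dienol. The H6-O4 bond is new there, and O4 and H6 make up a hydroxyl group on C9. The H6-C6 bond is gone, which leaves C6 as a terminal methylene carbon. C6-C1 rises to a double bond, and C7-C9 rises to a double bond. C1-C7 drops to a single bond, and C9-O4 drops to a single bond. The varied group stands on C9 on each side of each reaction, and C9 is an atom whose bonds change. The isopropyl group is attached through its methine carbon, and the 4-chlorophenyl group through the ring carbon opposite the chlorine. C1, C6 and H6 lie further off from the varied group.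

Either member's reaction energy is a difference between the reactant and the product, each at its lowest located minimum: right-hand side less left-hand side; the structures of reactants and products were optimised once, in the gas phase, and both media use them; the reaction energies compared are electronic ones, from the single level B3LYP-D3(BJ)/def2-SVP; lower means further towards the negative; at 1.0 kcal/mol or less apart, two reaction energies are too close to call.

For the reaction energy in the gas phase the calculation returns 12.4 kcal/mol for the 4-chlorophenyl member and 13.4 kcal/mol for the isopropyl member: a difference of 1.0 kcal/mol, too close to call.

The reaction energies in a conductor-like polarizable continuum model of toluene are 12.9 kcal/mol (the 4-chlorophenyl member) and 14.0 kcal/mol (the isopropyl member): a difference of 1.1 kcal/mol, and the 4-chlorophenyl member lies lower.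

Run the isopropyl member's reaction forwards and the 4-chlorophenyl member's backwards, on paper: the energy of that exchange is the isopropyl member's reaction energy less the 4-chlorophenyl member's.

The 4-chlorophenyl member's reaction energy shifts by +0.5 kcal/mol between the gas phase and the conductor-like model of toluene; the isopropyl member's shifts by +0.6 kcal/mol; the difference between the two changes by 0.1 kcal/mol, from +1.0 kcal/mol to +1.1 kcal/mol.

In this class, where 148 pairs of 120 reactions are counted, by size, reaction energies shift by 0.5 kcal/mol in the median and differences change by 0.2 kcal/mol; eight in ten differences change by no more than 0.4 kcal/mol; a lower member can be named in the gas phase in 89 pairs: in the conductor-like model of toluene the same member is lower in 86, the other in none, and the call is too close in 3; the pairs counted for the class include this pair.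

On a further pair from this class, carry the difference in the gas phase over unchanged; eight times out of ten the difference in the conductor-like model of toluene lies within 0.4 kcal/mol of that; the lower member stays the lower in 86 of 89 pairs that can be ranked; one reaction energy alone shifts by 0.5 kcal/mol in the median, at least double the 0.2 kcal/mol of a difference; the 0.4 kcal/mol reflects how the differences scatter, not how accurate the continuum model is.

This pair's own difference changes by 0.1 kcal/mol between the two settings, within the rule's 0.4 kcal/mol; and a ranking is possible in the conductor-like model of toluene (the 4-chlorophenyl member lower) but not in the gas phase.

How often such an estimate holds was counted on some computed cases of the class; for further cases it may hold less often.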